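`[c:3]1([N:2](C)c2cc(OC)c(OC)cc2)[n:8]([c:1](nc1)SCc1c(F)cccc1F)-[c:7]1[cH:4]cc(F)c[c:6]1F`
`[cH:16]1[c:13]([c:12](F)cc(c1)F)-[c:10]1[c:11](sc([n:14]1)NCc1cc2c(OCC2)cc1)[CH2:9]c1c(cccc1Cl)Cl`
`n1n[c:21]([n:20]([c:24]1COc1ccccc1)-[c:22]1[c:19](ccc[cH:18]1)F)[S:23]C(C)C`

We begin with an imidazole ring and a difluorophenyl ring, joined by a single bond from N8 to C7, in `[c:3]1([N:2](C)c2cc(OC)c(OC)cc2)[n:8]([c:1](nc1)SCc1c(F)cccc1F)-[c:7]1[cH:4]cc(F)c[c:6]1F`, case A. A neural network potential named OrbMol v2 supplied both energies and geometries. On the imidazole, N2 links C3 to a dimethoxyphenyl ring and also carries a methyl group, while the sulfur on C1 holds a difluorobenzyl group. Of the four atoms beside the axis of case A, C3 bears a nitrogen substituent, C1 bears a sulfur substituent, C6 bears a fluorine and C4 bears a hydrogen.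

Next we draw a thiazole ring joined through C10-C13 to another difluorophenyl ring, in `[cH:16]1[c:13]([c:12](F)cc(c1)F)-[c:10]1[c:11](sc([n:14]1)NCc1cc2c(OCC2)cc1)[CH2:9]c1c(cccc1Cl)Cl`, case B. The methylene carbon on C11 holds a dichlorophenyl ring, and the far carbon of the thiazole, between its sulfur and N14, carries an amino group that leads through a further methylene carbon to a dihydrobenzofuran. Around C10-C13 of case B, C11 bears a methylene carbon, N14 is bare, C12 bears a fluorine and C16 bears a hydrogen.

Our last drawing has a triazole ring joined through N20-C22 to a fluorophenyl ring, in `n1n[c:21]([n:20]([c:24]1COc1ccccc1)-[c:22]1[c:19](ccc[cH:18]1)F)[S:23]C(C)C`, case C. An isopropyl group sits on S23, and the methylene carbon on C24 leads through an oxygen to a phenyl ring. Next to the axis of case C, C21 bears a sulfur substituent, C24 bears a methylene carbon, C19 bears a fluorine and C18 bears a hydrogen. In case A and case C the axis starts at a ring nitrogen, N8 and N20, whereas in case B it starts at a ring carbon, C10.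

In each the step is a turn about the bond linking two aromatic rings, by way of the flat form. We write the passing partners on the board. Going through the plane brings C3 of case A past C4 and C1 past C6. Going through the plane brings C11 of case B past C16 and N14 past C12. Going through the plane brings C21 of case C past C18 and C24 past C19. How do the three barriers rank?

Gas-phase electronic energy is meant, counted from the starting minimum. The calculation puts a barrier of 11.0 kcal/mol for case B beside a barrier of 19.3 kcal/mol for case C. The third climb reaches a saddle point 24.3 kcal/mol above the start for case A. A single starting conformer stands behind each barrier. Counted from the start, the final form of case A is 1.7 kcal/mol higher. The end minus the start of case B comes to 0.3 kcal/mol, and the two count as level. End minus start of case C comes to 0.4 kcal/mol, and the two count as level. We now write the order on the board. Ranked by rising barrier: case B, case C, case A.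

We follow the angles next, starting from the imidazole. The twist about N8-C7 of case A is about 65° at the start, 5° at the saddle point and about 55° at the end. At the saddle point, where C3 of case A meets C4, N2···H4 is down to 2.03 Å. A turn about N2-C3 of case A comes with the motion. In case B, H9 sits on the methylene carbon attached to C11, and H16 sits on C16. The angle between the two ring planes of case B reads 6° at the saddle point, against about 90° at the start and about 80° at the end. Where C11 of case B passes C16, H9···H16 closes to 2.23 Å in the transition structure. At the transition state the twist about N20-C22 of case C comes to 7°; it is about 65° at the start and about 75° at the end. Where C21 of case C passes C18, the nearest approach is S23···H18 at 2.21 Å. A turn about S23-C21 of case C comes with the motion. We add a note on where the energies come from. The potential was built to copy ωB97M-V with def2-TZVPD. We add a note on the search as well. A single transition state was computed per molecule, and others may exist. On the benzene side our three drawings each offer a fluorine and a hydrogen beside the axis, and the other ring and its groups change from drawing to drawing. These are different molecules, so a gap in barrier need not come from the axis alone.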